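At the reactant end of the path nothing has moved yet, and the whole step as drawn is `C[C@:3]1([CH:2]=O)[CH:4]=[CH:7][CH:9]=[C:5]1C=O>>C[C:3]1=[CH:4][CH:7]=[CH:9][C@@:5]1(C=O)[CH:2]=O`. As drawn, from left to right, this step is a [1,5]-sigmatropic shift of an acyl group around a cyclopentadiene ring.

Notes for later, atom by atom. The reactant `C[C@:3]1([CH:2]=O)[CH:4]=[CH:7][CH:9]=[C:5]1C=O` is built on a five-membered carbon ring: C3, C4, C7, C9 and C5 in that order, with C5 closing back onto C3. C3 is the one ring atom with four single bonds. It carries a methyl group and the formyl group whose carbon is C2, and its other two bonds go to its ring neighbours C4 and C5. With four different substituents, C3 is a stereocentre, and the reactant is drawn with a defined configuration. The two ring double bonds stand between C4 and C7 and between C9 and C5, and a single bond joins C7 to C9: that is the cyclopentadiene. C5 carries the second formyl group, and C4, C7 and C9 carry one hydrogen each.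

The product `C[C:3]1=[CH:4][CH:7]=[CH:9][C:5]1(C=O)[CH:2]=O` is an isomer of the reactant with the same five-membered ring. The ring atom with four single bonds is now C5, and it bears both formyl groups, the one it had and the one that arrives through C2. The two formyl groups on C5 are identical, so the plain structure has no stereocentre. C3 keeps the methyl group and is now a doubly bonded ring carbon. The ring double bonds stand between C3 and C4 and between C7 and C9.

Now the bonds. C2-C5 forms and C2-C3 breaks: the formyl carbon C2 passes from C3 to the ring atom right next to it, and its oxygen and hydrogen go with it. C3 and C5 are directly bonded on both sides of the arrow, so the shift spans one ring bond. The ring double bonds move round in the same step. C3-C4 rises to a double bond and C9-C7 rises to a double bond. C5-C9 drops to a single bond and C7-C4 drops to a single bond.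

What sits at the reacting atoms: C3, the end that C2 leaves, bears the methyl group, and C5, the end that C2 reaches, already bears a formyl group. So C2 lands on a ring carbon with a formyl group in place, and C3 ends up with the methyl group as its one substituent.

A bond's progress is the share made of its change in Wiberg bond order from end to end of the path; the energies, electronic, in the gas phase, at B3LYP-D3(BJ)/def2-SVP, count from the minimum at the reactant end of the path. The step has a barrier of 15.3 kcal/mol and a reaction energy of +5.0 kcal/mol. The saddle point in numbers: C2-C5 1.88 Å (bond order 0.44) and C2-C3 1.93 Å (bond order 0.39). At the saddle point the two forming and breaking bonds have come 54% of their way on the mean; its class, 97 steps computed alike, has a median of 50%, with eight of ten from 48% to 52%: this step lies over the upper end of that span. Of these steps the half with a reaction energy of -1.7 kcal/mol or under has its saddle points at a median of 49%, the other half at 50%: within a point of each other: in this class the two halves do not part; this step is of the half with the higher reaction energies. Beside two other classes computed alike, from the most downhill on, each with its median reaction energy and the median of how far the bonds have come at its saddle points: 153 steps of the kind a 1,3-dipolar cycloaddition of an azide to an alkyne: -66.5 kcal/mol, 22%; 153 steps of the kind a hetero-Diels-Alder reaction of a heterodiene with an alkene: -28.7 kcal/mol, 36%; this step's own class, 97 steps: -1.7 kcal/mol, 50%. A next step of this step's class has 2 points to allow for around the class's median: eight of ten or more of its steps keep within that.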